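Notes to self on a four-atom ring closure. Start from the drawn structures. The imine `C[C:1](C)=[NH:7]` has C1 carrying two methyl groups and a double bond to N7, which bears one hydrogen. The other molecule, `[O:9]=[C:5](O)O`, has C5 carrying two hydroxyl groups and a double bond to O9. With labels the whole step is `O[C:5](O)=[O:9].C[C:1](C)=[NH:7]>>C[C:1]1(C)[NH:7][O:9][C:5]1(O)O`.

What has to happen? C1-C5 forms and N7-O9 forms. C1-N7 drops to a single bond, and C5-O9 drops to a single bond as well. The product `CC1(C)NOC1(O)O` is a four-membered ring as drawn, and both hydroxyl groups and both methyl groups stay where they were.

At the saddle point the reacting atoms C1, C5, O9 and N7 form a ring of four atoms. All geometries come from B3LYP-D3(BJ)/def2-SVP; every other level named below is a single point on those geometries.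

Open questions for myself: how high is the climb to this saddle point, and by how much does the number differ when another level is put on the same geometries?

Convention before any number: what follows is electronic energy at B3LYP-D3(BJ)/def2-SVP in the gas phase wherever nothing else is named, with each barrier counted from the separated molecules.

With the geometry's own level the calculation finds a barrier in electronic energy above the separated molecules at B3LYP-D3(BJ)/def2-SVP in the gas phase that comes to 89.6 kcal/mol.

What does the same level give once its dispersion term is taken away? On the same geometries comes a barrier in electronic energy above the separated molecules at B3LYP/def2-SVP//B3LYP-D3(BJ)/def2-SVP in the gas phase that comes to 95.3 kcal/mol. For the term itself, at B3LYP-D3(BJ)/def2-SVP, in electronic energy, the D3(BJ) dispersion term lowers the barrier, counted from the separated molecules, by 5.8 kcal/mol.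

Next in my list come the two levels with the other basis set. Computed for the one of them is a barrier in electronic energy above the separated molecules at M06-2X/def2-TZVP//B3LYP-D3(BJ)/def2-SVP in the gas phase that comes to 97.4 kcal/mol. As for the shift, in electronic energy in the gas phase, the change from B3LYP-D3(BJ)/def2-SVP to M06-2X/def2-TZVP//B3LYP-D3(BJ)/def2-SVP raises the barrier, counted from the separated molecules, by 7.8 kcal/mol.

The remaining level yields a barrier in electronic energy above the separated molecules at ωB97M-V/def2-TZVP//B3LYP-D3(BJ)/def2-SVP in the gas phase that comes to 94.2 kcal/mol. Against the geometry's own level, in electronic energy in the gas phase, the change from B3LYP-D3(BJ)/def2-SVP to ωB97M-V/def2-TZVP//B3LYP-D3(BJ)/def2-SVP raises the barrier, counted from the separated molecules, by 4.6 kcal/mol.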